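Which groups stand at the reacting atoms? In `CCC[C@@H]1C[C@@H:3]2[CH:4]=[CH:5][C@H:7]1[N:9]=[N:2]2>>CCC[C@@H]1C[CH:3]=[CH:4][CH:5]=[CH:7]1.[N:2]#[N:9]` the carbon next to C7 carries a propyl group, and C3 has a methylene group as its neighbour on the same bridge; C3 and C7 each carry one hydrogen. As drawn, from left to right, this step is a retro-Diels-Alder loss of dinitrogen from the bicyclic adduct of an azine and an alkene.

What is the molecule on the left? It is a single bicyclic molecule with C3 and C7 as its bridgeheads. Three bridges of two atoms each join them: N2 and N9 with a double bond between them, C4 and C5 with a double bond between them, and the two saturated carbons already named.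

What stands on the right? There are two molecules: `CCC[C@H]1C=CC=CC1`, a six-membered carbon ring with two double bonds, and `N#N`, dinitrogen.

Which bonds are gone, and which are new? C3-N2 breaks and N9-C7 breaks. No new connection between two atoms appears on the product side. C3-C4 rises to a double bond, C7-C5 rises to a double bond, and C5-C4 drops to a single bond. N2-N9, drawn double on the left, is the triple bond of dinitrogen on the right.

Both levels are run on one set of geometries, from B3LYP-D3(BJ)/def2-SVP; reaction energies are differences between the separate, relaxed molecules of the two sides; the energies are electronic, in the gas phase. This step's reaction energy is -33.9 kcal/mol at B3LYP-D3(BJ)/def2-SVP and -37.0 kcal/mol at ωB97M-V/def2-TZVP: a shift of -3.1 kcal/mol. Within the class, over 538 counted steps, the same change of level shifts the reaction energy by -3.1 kcal/mol in the median, by -3.6 kcal/mol to -2.4 kcal/mol in eight of ten; among those counted, this step lies inside that span. Given a further step of the class, the estimate of the reaction energy at ωB97M-V/def2-TZVP is the value at B3LYP-D3(BJ)/def2-SVP less 3.1 kcal/mol, allowing 0.7 kcal/mol, as far as that span reaches from the median; it is the shift's spread that the margin measures: how near either level comes to the true value is another matter. Worked on this step, -33.9 kcal/mol less 3.1 kcal/mol makes -37.0 kcal/mol: the value at ωB97M-V/def2-TZVP, to the tenth.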